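Put yourself in the forecaster's seat, with nothing to look at but `CO[C:8]([O:5][C@H:3](C)[CH:2]=[CH2:9])=[CH2:7]>>CO[C:8](=[O:5])[CH2:7][CH2:9]/[CH:2]=[CH:3]\C`. The forecaster thought at once of a shift in which six atoms pass the bonding round a ring. You can read the changes off the drawing yourself. C7-C9 forms. O5-C3 breaks. C8-O5 rises to a double bond, and so does C3-C2. C7-C8 drops to a single bond, and C2-C9 does the same. The six reacting atoms C7, C8, O5, C3, C2 and C9 close a ring at the transition state, and on the path treated here that ring has the boat shape.

How did the reasoning go from there? The forecaster argued that the methoxy group on C8 pushes electron density into the neighbouring double bond, and it reasoned that this should bring the barrier down against a plain allyl vinyl ether. The forecaster reasoned that the methyl group on C3 would steady the allyl part as the carbon-oxygen bond stretches, so that breaking should run somewhat in front of forming. The forecaster expected a strongly exothermic step, since a carbonyl group replaces an enol ether. It thought that this would pull the forming bond toward the reactant side. The forecaster assumed that a boat would pay for eclipsing along the developing bonds, and it expected the boat to lie above the chair by a handful of units. That was the route to its guessed barrier. For the geometry the forecaster pictured a carbon-oxygen bond already well stretched and a carbon-carbon contact only partly made. With one bond roughly midway and the other short of that, the forecaster judged that the transition state should be called central.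

Now you may open the calculation, geometry before energy. What does the optimised saddle point look like at the new bond? It has C7-C9 at 2.59 Å at the transition state, against C7-C9 at 1.54 Å at the product end of the path. On that distance, the blind forecast of 2.30 Å for C7-C9 at the transition state is 0.29 Å shorter than the calculated value. And the bond that goes? The same structure shows O5-C3 at 1.91 Å, where the starting ether has O5-C3 at 1.45 Å at the reactant end of the path. The blind forecast of 1.95 Å for O5-C3 at the transition state is 0.04 Å longer than the calculated value and counts as a hit. The saddle point carries a single imaginary frequency of 378i cm-1, and in that motion O5-C3 makes up 59% of the stretching of the two forming and breaking bonds in the imaginary mode.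

Lengths alone do not tell you how much bonding is left, and for that you need one convention: the charges are IAO charges and the bond orders are of Wiberg's kind, in the IAO basis, at B3LYP-D3(BJ)/def2-SVP. Look at the forming bond and the breaking bond. In the calculation O5-C3 has covered 51% of the way to its product bond order at the transition state, while C7-C9 has covered 22% of the way to its product bond order. The four bonds of the ring that only change their order can be read the same way. The oxygen side has a C8-O5 bond order of 1.32 and a C7-C8 bond order of 1.50. The allyl side has a C3-C2 bond order of 1.29 and a C2-C9 bond order of 1.64. Does the oxygen take up charge on the way? The analysis finds O5 with a charge of -0.39 e at the reactant end of the path and O5 with a charge of -0.46 e at the transition state. Its partner is C3 with a charge of 0.10 e at the reactant end of the path and C3 with a charge of 0.05 e at the transition state. Averaged over the pair, the two forming and breaking bonds have made 37% of their change in bond order on average. Where on the path does that place the saddle point? The blind forecast that the transition state would be central does not hold: the transition state is early.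

What remains is the height, and an energy means something only once you know how it is counted: the level is ωB97M-V/def2-TZVP//B3LYP-D3(BJ)/def2-SVP in the gas phase and the energies are given in electronic energy, unless something else is named; a barrier is counted from the reactant at its lowest located minimum. The other end of the path comes in here, with a reaction energy in electronic energy between the separate, relaxed molecules of the two sides at ωB97M-V/def2-TZVP//B3LYP-D3(BJ)/def2-SVP in the gas phase that comes to -35.6 kcal/mol. How much does a surrounding medium matter? For the polar case, going from the gas phase to the SMD (solvation model based on density) continuum model of acetonitrile at B3LYP-D3(BJ)/def2-SVP, in electronic energy, moves the barrier, counted from the reactant at its lowest located minimum, by 0.7 kcal/mol, which counts as about the same. You can also ask another functional on the same geometry, and it returns a barrier in electronic energy above the reactant at its lowest located minimum at M06-2X/6-311+G(d,p)//B3LYP-D3(BJ)/def2-SVP in the gas phase that comes to 27.6 kcal/mol. The climb you came for is a barrier in electronic energy above the reactant at its lowest located minimum at ωB97M-V/def2-TZVP//B3LYP-D3(BJ)/def2-SVP in the gas phase that comes to 27.1 kcal/mol. As to the height, the blind forecast of 31.0 kcal/mol for the barrier in electronic energy above the reactant at its lowest located minimum at ωB97M-V/def2-TZVP//B3LYP-D3(BJ)/def2-SVP in the gas phase lies 3.9 kcal/mol over the calculated value.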